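Every reacting atom in this case carries a group that can be read directly from the drawn structures: `C/[N:4]=[N+:2](\C)[N-:3]C(=O)C(F)(F)F.CC(C)[C:1]#[CH:7]>>CC(C)[C:1]1=[CH:7][N:4](C)[N:2](C)[N:3]1C(=O)C(F)(F)F`. The step drawn here, read from left to right, is a 1,3-dipolar cycloaddition of an azimine to an alkyne.

The azimine is an open chain of three nitrogen atoms, running N4, N2, N3. N4 bears a methyl group and is joined to N2 by a double bond. N2, the middle nitrogen, bears a second methyl group and carries the formal positive charge. N3 carries the formal negative charge and is joined to N2 by a single bond. Its other substituent is a trifluoroacetyl group, attached through the carbonyl carbon, which places the carbonyl group directly next to this reacting nitrogen and the three fluorine atoms on the carbon beyond it.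

The alkyne is a terminal one. C7 is the end carbon and bears a hydrogen atom, while C1 is the inner alkyne carbon and bears an isopropyl group. The two carbons are joined by the triple bond C7-C1.

The ends of the nitrogen chain meet the alkyne carbons in one definite sense. N4, the end with the methyl group, bonds to C7, the carbon with the hydrogen atom. N3, the end with the trifluoroacetyl group, bonds to C1, the carbon with the isopropyl group. Two bonds form, N4-C7 and N3-C1. In the same step, N4-N2 drops to a single bond and C7-C1 drops to a double bond.

What is new in `CC(C)[C:1]1=[CH:7][N:4](C)[N:2](C)[N:3]1C(=O)C(F)(F)F` is a five-membered ring of three nitrogen atoms and two carbon atoms, drawn with no formal charges. Each ring atom keeps its substituent, and C7 and C1 now each bear a bond to nitrogen.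

Barriers from the separated molecules, in electronic energy, in the gas phase, on geometries optimised at B3LYP-D3(BJ)/def2-SVP. This step's barrier is 14.0 kcal/mol at B3LYP/def2-SVP and 4.4 kcal/mol at B3LYP-D3(BJ)/def2-SVP: it moves by -9.6 kcal/mol. Over 255 steps of the class, computed alike, that change has a median of -8.8 kcal/mol; its middle eight tenths run from -10.2 kcal/mol to -7.4 kcal/mol: this step lies inside that span. Add the class's median to a barrier at B3LYP/def2-SVP: in eight of ten or more of these steps the sum lay within 1.4 kcal/mol of the barrier at B3LYP-D3(BJ)/def2-SVP; on a next step of the class allow for as much. For this step too the sum came within the allowance: 5.2 kcal/mol, 0.8 kcal/mol from its barrier at B3LYP-D3(BJ)/def2-SVP.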